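Let us start at the board with the drawing: `ClC(Cl)(Cl)[C:6](=[NH:8])[O:1][CH2:7]/[CH:9]=[CH:4]/C1CC1>>ClC(Cl)(Cl)[C:6]([NH:8][C@H:4](C1CC1)[CH:9]=[CH2:7])=[O:1]`. On the left, C6 carries a trichloromethyl group, the nitrogen N8 through a double bond, and the oxygen O1. O1 is joined to the methylene carbon C7, and C7 stands next to the double bond between C9 and C4. The other end of that double bond, C4, carries a cyclopropyl ring. On the right, N8 is joined to C4, the cyclopropyl ring stays on C4, and the double bond now lies between C9 and C7. Reading the two sides against each other, we see that N8-C4 forms and O1-C7 breaks. In the same step, C6-O1 rises to a double bond, C7-C9 rises to a double bond, N8-C6 drops to a single bond and C9-C4 drops to a single bond.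

As drawn, from left to right, this step is a [3,3]-sigmatropic rearrangement of an allylic imidate to an amide (the Overman type).

Now for the questions on the board. How high is the barrier of this step? From where do we count it? What happens to it when the level changes on the same geometries, and what happens when a continuum medium surrounds the molecule?

What follows is electronic energy at ωB97M-V/def2-TZVP on geometries from B3LYP-D3(BJ)/def2-SVP in the gas phase, with each barrier counted from the reactant at its lowest located minimum, wherever nothing else is named. For the step from left to right, the calculation finds a 31.3 kcal/mol barrier in electronic energy above the reactant at its lowest located minimum at ωB97M-V/def2-TZVP//B3LYP-D3(BJ)/def2-SVP in the gas phase. The minimum at the reactant end of the path is a starting point of its own. From there, the climb comes out as a 31.3 kcal/mol barrier in electronic energy above the minimum at the reactant end of the path at ωB97M-V/def2-TZVP//B3LYP-D3(BJ)/def2-SVP in the gas phase.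

Next we keep the geometries and change the level. The barrier in electronic energy above the reactant at its lowest located minimum in the gas phase, always with the saddle point and the minima on both sides as optimised at B3LYP-D3(BJ)/def2-SVP, comes to 26.1 kcal/mol at B3LYP-D3(BJ)/def2-SVP, 33.6 kcal/mol at M06-2X/def2-TZVP, 28.6 kcal/mol at PBE0-D3(BJ)/def2-TZVP, 31.5 kcal/mol at ωB97X-D/def2-TZVP and 31.3 kcal/mol at ωB97M-V/def2-TZVP. Let us take the shifts against the geometry's own level one at a time. In electronic energy in the gas phase, the change from B3LYP-D3(BJ)/def2-SVP to PBE0-D3(BJ)/def2-TZVP//B3LYP-D3(BJ)/def2-SVP raises the barrier, counted from the reactant at its lowest located minimum, by 2.5 kcal/mol. Moving to the second comparison, in electronic energy in the gas phase, the change from B3LYP-D3(BJ)/def2-SVP to ωB97X-D/def2-TZVP//B3LYP-D3(BJ)/def2-SVP raises the barrier, counted from the reactant at its lowest located minimum, by 5.4 kcal/mol. For the third, in electronic energy in the gas phase, the change from B3LYP-D3(BJ)/def2-SVP to M06-2X/def2-TZVP//B3LYP-D3(BJ)/def2-SVP raises the barrier, counted from the reactant at its lowest located minimum, by 7.5 kcal/mol.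

Last, we turn to the continuum media. For the first of them, the barrier, counted from the reactant at its lowest located minimum, falls by 1.3 kcal/mol on the way from the gas phase into a conductor-like polarizable continuum model of toluene, at B3LYP-D3(BJ)/def2-SVP, in electronic energy. For the second, the barrier, counted from the reactant at its lowest located minimum, falls by 2.4 kcal/mol on the way from the gas phase into a conductor-like polarizable continuum model of acetonitrile, at B3LYP-D3(BJ)/def2-SVP, in electronic energy. For the third, the barrier, counted from the reactant at its lowest located minimum, falls by 2.2 kcal/mol on the way from the gas phase into the SMD (solvation model based on density) continuum model of acetonitrile, at B3LYP-D3(BJ)/def2-SVP, in electronic energy.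

Where does the step lead? The path shows a -16.5 kcal/mol reaction energy in electronic energy between the minima at the two ends of the path at B3LYP-D3(BJ)/def2-SVP in the gas phase. The step has a -15.5 kcal/mol reaction energy in electronic energy between the minima at the two ends of the path at ωB97M-V/def2-TZVP//B3LYP-D3(BJ)/def2-SVP in the gas phase.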